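How high is the barrier of this step, and where does its transition state sit, if all you have to go on is the drawing?

Let us begin with what the forecaster could see, and what it could not. It had the structures, the bonds that change, the level, the medium and the question. It had no number of the calculation: no energy, no distance, no bond order. Put yourself in its place and read the drawing from left to right: `[CH2:4]=[S+:5][O-:6].C[C:2]#[C:7]c1cccc([N+](=O)[O-])c1>>C[C:2]1=[C:7](c2cccc([N+](=O)[O-])c2)[O:6][S:5][CH2:4]1`.

The step drawn here, read from left to right, is a 1,3-dipolar cycloaddition of a sulfine (a thiocarbonyl oxide) to an alkyne.

Partner A is `[CH2:4]=[S+:5][O-:6]`, which bears C4, S5 and O6, and partner B is `C[C:2]#[C:7]c1cccc([N+](=O)[O-])c1`, which bears C2 and C7.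

Read partner A atom by atom. C4 is a methylene end, joined by a double bond to S5, and S5 carries O6, with a formal positive charge on S5 and a formal negative charge on O6. Partner B has a triple bond between C2 and C7. C2 carries a methyl group, and C7 carries a benzene ring with a nitro group in the meta position. In the product C4 is bonded to C2 and O6 is bonded to C7, so the two new bonds close a five-membered ring of C2, C7, O6, S5 and C4. C4-S5, drawn double on the left, drops to a single bond. The link between C2 and C7, drawn triple on the left, is drawn double inside the ring.

Now follow the forecaster. The forecaster reasoned that C4 would be the more polarizable end of the dipole. It expected C4 to attack C2 at the shorter range. It thought O6 would be tied up in its unit with S5 and would arrive at C7 later, from a greater distance. The forecaster argued that the ring on C7 would let that carbon tolerate negative character while the triple bond bent. It concluded that the carbon-oxygen distance should be the longer of the two at the transition state.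

For the height of the climb, the forecaster argued that a linear triple bond would have to bend considerably. It reasoned that an alkyne would be a poorer partner than an alkene for that reason. It concluded that the barrier should stand above those of activated alkenes. The forecaster pictured the transition state as central, roughly midway along the path.

Now let us walk through the calculation, one question at a time. What joins the two sides of the drawing? The optimised structure has a single imaginary frequency of 420i cm-1, and the path runs in one stage.

Take the carbon-carbon contact: the saddle point places a C4-C2 distance of 2.06 Å at the transition state. The forecast of 2.20 Å for C4-C2 is 0.14 Å longer than the calculated value and counts as a hit.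

Now the carbon-oxygen contact, where the optimised geometry shows an O6-C7 distance of 2.53 Å. The forecast of 2.45 Å for O6-C7 is 0.08 Å shorter than the calculated value and counts as a hit.

For scale, the finished ring has a C4-C2 distance of 1.51 Å at the product end of the path and an O6-C7 distance of 1.37 Å.

Next comes the bonding itself, and the charges are IAO charges and the bond orders are of Wiberg's kind, in the IAO basis, at B3LYP-D3(BJ)/def2-SVP. At the saddle point the two forming bonds show a bond order of 0.42 for C4-C2 at the transition state and a bond order of 0.18 for O6-C7. The bonds that the partners bring along show a bond order of 1.33 for C4-S5, a bond order of 2.36 for C2-C7 and a bond order of 1.21 for S5-O6.

Measured against the whole path, C4-C2 stands at 42% of its change in bond order, and O6-C7 stands at 17% of its change in bond order. The two forming bonds have made 29% of their change in bond order on average. Along the path O6-C7 lags behind C4-C2, and the step has a synchronicity of 0.58 at the transition state. C4-C2 makes up 92% of the stretching of the two forming bonds in the imaginary mode, and O6-C7 makes up 8% of the stretching of the two forming bonds in the imaginary mode. On the place of the saddle point along the path, the blind forecast that the transition state would be central does not hold: this is an early transition state.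

What remains is the energy. Barriers are counted from the separated molecules; unless something else is named they are given in electronic energy, in the gas phase, at ωB97M-V/def2-TZVP//B3LYP-D3(BJ)/def2-SVP.

Between the frontier orbitals of the partners, the gap from the HOMO of partner A to the LUMO of partner B at B3LYP-D3(BJ)/def2-SVP, 4.7 eV, and the gap from the HOMO of partner B to the LUMO of partner A at B3LYP-D3(BJ)/def2-SVP, 4.5 eV, are about the same. Across the two partners, partner A has taken up 0.06 e of charge at the transition state, and partner B has given up 0.06 e of charge at the transition state.

Over the whole step, the two sides differ by a -49.6 kcal/mol reaction energy in electronic energy between the separate, relaxed molecules of the two sides at ωB97M-V/def2-TZVP//B3LYP-D3(BJ)/def2-SVP in the gas phase.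

The climb can be split into the distortion of each partner and the interaction between them. The 12.0 kcal/mol of electronic energy to distort partner A, the 11.0 kcal/mol of electronic energy to distort partner B and the electronic interaction energy of -10.6 kcal/mol between them add up to the barrier of 12.4 kcal/mol in electronic energy above the separated molecules at B3LYP-D3(BJ)/def2-SVP in the gas phase.

The calculation's final figure for the climb is a barrier in electronic energy above the separated molecules at ωB97M-V/def2-TZVP//B3LYP-D3(BJ)/def2-SVP in the gas phase that comes to 23.3 kcal/mol. The blind forecast of 24.0 kcal/mol for the barrier in electronic energy above the separated molecules at ωB97M-V/def2-TZVP//B3LYP-D3(BJ)/def2-SVP in the gas phase lies 0.7 kcal/mol over the calculated value and counts as a hit.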